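In `[BH3-:1][NH3+:7].C/[N:3]=[CH:6]/c1cccc(Cl)c1>>[BH2:1][NH2:7].C[NH:3][CH2:6]c1cccc(Cl)c1`, H7-N3 and H1-C6 have to be made, H7-N7 and B1-H1 have to be broken. As drawn, from left to right, this step is a transfer of two hydrogens from an amine borane to an imine. On the left stands the amine borane `[BH3-:1][NH3+:7]`, with B1 and N7 joined and three hydrogens on each, H1 among those on B1 and H7 among those on N7. As drawn, B1 carries a formal negative charge and N7 a formal positive one. Its partner is the imine `C/[N:3]=[CH:6]/c1cccc(Cl)c1`: N3 carries a methyl group and is double-bonded to C6, and C6 carries one hydrogen and a phenyl ring with a chlorine in the meta position. On the right stands `[BH2:1][NH2:7]`, where B1 and N7 each have two hydrogens and neither atom has a formal charge. Beside it lies the amine `C[NH:3][CH2:6]c1cccc(Cl)c1`. H7 passes from N7 to N3, which now carries the methyl group, the former H7 and C6. H1 passes from B1 to C6, which now carries two hydrogens, the ring and N3. C6-N3 drops to a single bond. Reaction energies are differences between the separate, relaxed molecules of the two sides; the geometries come from B3LYP-D3(BJ)/def2-SVP and stay the same at both levels; the comparison is of electronic energies in the gas phase. The reaction energy of this step is -24.1 kcal/mol at B3LYP-D3(BJ)/def2-SVP, -23.6 kcal/mol at B3LYP-D3(BJ)/def2-TZVP; that is a shift of +0.5 kcal/mol. For this class (127 counted steps), the same change of level shifts the reaction energy by +1.1 kcal/mol in the median, by +0.5 kcal/mol to +1.8 kcal/mol in eight of ten; this step, one of those counted, lies at the lower end of that span. With a further step of this class in hand, the estimate of the reaction energy at B3LYP-D3(BJ)/def2-TZVP is the value at B3LYP-D3(BJ)/def2-SVP plus 1.1 kcal/mol, give or take 0.7 kcal/mol, as far as that span reaches from the median; the margin is on the shift between the two levels alone, not on how accurate either level is. For this step the rule yields -24.1 kcal/mol plus 1.1 kcal/mol, that is -23.0 kcal/mol; the calculation at B3LYP-D3(BJ)/def2-TZVP has -23.6 kcal/mol; the difference, 0.6 kcal/mol, is inside the margin.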